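What sits on the atoms that react? At one end of the azide you find a methoxymethyl group, and on one carbon of the alkene you find a dimethylamino group, with a bare methylene at the other carbon. Here is the step as drawn, with its labels: `COC[N:6]=[N+:9]=[N-:3].CN(C)[CH:5]=[CH2:8]>>COC[N:6]1[N:9]=[N:3][CH2:8][C@@H:5]1N(C)C`.

Now read the azide from left to right. N6 carries the methoxymethyl group and is drawn with a double bond to N9. N9 bears a formal plus charge and a double bond to N3, and N3 bears a formal minus charge and carries no substituent. The methoxymethyl group puts an ether oxygen one carbon away from N6. What about the other partner? C5 holds the dimethylamino nitrogen and one hydrogen, C8 is the methylene end, and a double bond joins them.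

Which bonds change on the way to the product? Two bonds form: N6-C5 and N3-C8. N6-N9 drops to a single bond, and C5-C8 drops to a single bond. N9-N3 is drawn as a double bond on both sides of the arrow. Follow the pairing: the substituted end of the azide meets the carbon with the dimethylamino group, and the bare end, N3, meets the methylene end.

So what do you get? You get `COC[N:6]1[N:9]=[N:3][CH2:8][C@@H:5]1N(C)C`, a five-membered ring of N6, N9, N3, C8 and C5, and the formal charges of the azide are gone. The methoxymethyl group stays on N6 and the dimethylamino group stays on C5, so the two substituted atoms are neighbours in the ring. C8 is now a ring methylene bonded to N3, and C5 is a stereocentre as drawn. At the saddle point, the reacting atoms form a ring of five atoms.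

How high is the climb to that saddle point? Each number in a solvent rests on single points at the gas-phase geometries, in electronic energy at B3LYP-D3(BJ)/def2-SVP, and is set against the gas phase; the barrier is counted from the complex of the two partners; up to 0.5 kcal/mol counts as about the same. The calculation gives a barrier of 11.8 kcal/mol in the gas phase. Acetonitrile raises the barrier by 0.5 kcal/mol in the conductor-like model and raises it by 0.2 kcal/mol in SMD: both count as about the same as in the gas phase. Toluene raises the barrier by 0.3 kcal/mol in the conductor-like model and lowers it by 0.4 kcal/mol in SMD: both count as about the same as in the gas phase. In the conductor-like model the barrier comes out about the same in acetonitrile and in toluene: 0.2 kcal/mol apart. The charges are IAO charges. The labelled atoms are the azide nitrogens N6, N9 and N3 and the alkene carbons C5 and C8, and at them N6-C5 and N3-C8 form, and N6-N9 and C5-C8 drop to single bonds. Signs aside, the labelled atoms bear 0.27 e less charge at the transition state than at the reactant end of the path. In every 100 steps computed alike whose labelled atoms bear over 0.10 e less charge, signs aside, at the transition state, acetonitrile in the conductor-like model lowers the barrier in 31, raises it in 33 and leaves it about the same in 36: this step belongs to the 36 with about the same barrier; in SMD acetonitrile leaves this step's barrier about the same.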